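Notes to self on what "the barrier" means for this cycloaddition. Start from the drawings. The diene `[CH2:9]=[CH:7]/[CH:3]=[CH:2]/C` carries a methyl group on C2, while its other end, C9, is a plain methylene. The partner `O=C1C=CC(=O)[C:4](Cl)=[CH:5]1` is a six-membered ring with two carbonyl groups; C4 bears the chlorine, C5 a hydrogen, and each of the two sits next to a carbonyl carbon. C9-C5 forms and C2-C4 forms. C7-C3 rises to a double bond. C9-C7, C3-C2 and C5-C4 each drop to a single bond. The reacting atoms make a ring of six at the endo transition state, and the product is `C[C@@H]1C=CC[C@@H]2C(=O)C=CC(=O)[C@]12Cl`.

The forecaster reasoned that the two carbonyl groups pull density from the reacting double bond, and that the methyl group enriches the diene. It reasoned that joining C2 to the chlorine-bearing C4 builds a carbon with four non-hydrogen neighbours, which should push the barrier above that of an unsubstituted case. Trading two pi bonds for two sigma bonds was expected to release a lot of energy, and the forecaster thought that lost conjugation would trim it.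

Convention for everything below: the level is ωB97M-V/def2-TZVP//B3LYP-D3(BJ)/def2-SVP in the gas phase and the energies are given in electronic energy, unless something else is named; a barrier is counted from the separated molecules. For the saddle point the calculation gives an 11.3 kcal/mol barrier in electronic energy above the separated molecules at ωB97M-V/def2-TZVP//B3LYP-D3(BJ)/def2-SVP in the gas phase. The blind forecast of 15.0 kcal/mol for the barrier in electronic energy above the separated molecules at ωB97M-V/def2-TZVP//B3LYP-D3(BJ)/def2-SVP in the gas phase came out 3.7 kcal/mol too high. On the product side: the blind forecast of -35.0 kcal/mol for the reaction energy in electronic energy between the separate, relaxed molecules of the two sides at ωB97M-V/def2-TZVP//B3LYP-D3(BJ)/def2-SVP in the gas phase came out 6.9 kcal/mol too high.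

Now the kinds of energy, one at a time. Adding vibrational ground-state terms leads to a 13.1 kcal/mol barrier in electronic energy with zero-point energy above the separated molecules at ωB97M-V/def2-TZVP//B3LYP-D3(BJ)/def2-SVP in the gas phase. Next comes a 12.2 kcal/mol barrier in enthalpy above the separated molecules at ωB97M-V/def2-TZVP//B3LYP-D3(BJ)/def2-SVP in the gas phase. The free-energy step is the one to remember: going from electronic energy to free energy (harmonic, 1 atm) at B3LYP-D3(BJ)/def2-SVP in the gas phase raises the barrier, counted from the separated molecules, by 15.8 kcal/mol. Low modes after Grimme means that the entropy of each vibration is blended between a harmonic oscillator and a free rotor, leaning toward the rotor as the vibration gets softer, while zero-point energy and enthalpy stay harmonic. With that treatment the same saddle point has a 27.5 kcal/mol barrier in free energy (low modes after Grimme, 1 atm) above the separated molecules at ωB97M-V/def2-TZVP//B3LYP-D3(BJ)/def2-SVP in the gas phase. Changing the standard state leaves a 25.6 kcal/mol barrier in free energy (low modes after Grimme, 1 M) above the separated molecules at ωB97M-V/def2-TZVP//B3LYP-D3(BJ)/def2-SVP in the gas phase.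

Then the functional, on fixed geometries: with the saddle point and the minima on both sides kept as optimised at B3LYP-D3(BJ)/def2-SVP, the barrier in electronic energy above the separated molecules in the gas phase comes to 2.8 kcal/mol at B3LYP-D3(BJ)/def2-SVP, 0.2 kcal/mol at PBE0-D3(BJ)/def2-SVP, 7.0 kcal/mol at ωB97X-D/def2-SVP and 11.3 kcal/mol at ωB97M-V/def2-TZVP. Against the geometry's own method, set against B3LYP-D3(BJ)/def2-SVP, PBE0-D3(BJ)/def2-SVP//B3LYP-D3(BJ)/def2-SVP lowers the barrier, counted from the separated molecules, by 2.5 kcal/mol, both in electronic energy in the gas phase. Likewise, set against B3LYP-D3(BJ)/def2-SVP, ωB97X-D/def2-SVP//B3LYP-D3(BJ)/def2-SVP raises the barrier, counted from the separated molecules, by 4.2 kcal/mol, both in electronic energy in the gas phase.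

Solvent models go in at the end. For acetonitrile, going from the gas phase to a conductor-like polarizable continuum model of acetonitrile at B3LYP-D3(BJ)/def2-SVP, in electronic energy, lowers the barrier, counted from the separated molecules, by 1.3 kcal/mol, whereas going from the gas phase to the SMD (solvation model based on density) continuum model of acetonitrile at B3LYP-D3(BJ)/def2-SVP, in electronic energy, moves the barrier, counted from the separated molecules, by 0.3 kcal/mol, which counts as about the same. For toluene, going from the gas phase to the SMD (solvation model based on density) continuum model of toluene at B3LYP-D3(BJ)/def2-SVP, in electronic energy, moves the barrier, counted from the separated molecules, by 0.8 kcal/mol, which counts as about the same.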